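In `CC(C)[C:7]1=[CH:5][CH2:9][S:6](=O)(=O)[C:1]1(C)C>>CC(C)[C:7]([CH:5]=[CH2:9])=[C:1](C)C.O=[S:6]=O`, two bonds have to break, C9-S6 and C1-S6, and no new pair of atoms becomes bonded. S6 stays with its two oxygen atoms and leaves as `O=[S:6]=O`. The five-membered ring of `CC(C)[C:7]1=[CH:5][CH2:9][S:6](=O)(=O)[C:1]1(C)C` holds S6, C1, C7, C5 and C9. The two carbon atoms attached to S6 differ: C1 carries two methyl groups, while C9 is a methylene carbon. The isopropyl group stands on C7. With S6 gone, the four ring carbons remain as a chain in `[CH2:9]=[CH:5][C:7](=[C:1](C)C)C(C)C`. In that chain C9-C5 rises to a double bond, C7-C1 rises to a double bond, and C5-C7 drops to a single bond. The step drawn here, read from left to right, is a cheletropic loss of sulfur dioxide from a 3-sulfolene to a diene.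

The saddle point of this step and the minima on both sides were optimised at B3LYP-D3(BJ)/def2-SVP in gas phase. Every other level in this discussion is a single point on those geometries. What height does the barrier take at the level of the geometry? How far does that height differ at the three other levels, and what does each level give for the reaction energy? The discussion concerns this one saddle point and these four levels, and it passes no judgement among them. For what comes next, unless something else is named, barriers are counted from the reactant at its lowest located minimum and given in electronic energy, in the gas phase, at B3LYP-D3(BJ)/def2-SVP.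

The shifts come first, one level at a time. The opening change alters the basis set alone. In electronic energy in the gas phase, the change from B3LYP-D3(BJ)/def2-SVP to B3LYP-D3(BJ)/6-31G(d)//B3LYP-D3(BJ)/def2-SVP raises the barrier, counted from the reactant at its lowest located minimum, by 2.8 kcal/mol. The second alters the functional alone, with the basis set retained. In electronic energy in the gas phase, the change from B3LYP-D3(BJ)/def2-SVP to PBE0-D3(BJ)/def2-SVP//B3LYP-D3(BJ)/def2-SVP raises the barrier, counted from the reactant at its lowest located minimum, by 7.8 kcal/mol. The third brings another functional and another basis set. In electronic energy in the gas phase, the change from B3LYP-D3(BJ)/def2-SVP to ωB97X-D/6-311+G(d,p)//B3LYP-D3(BJ)/def2-SVP raises the barrier, counted from the reactant at its lowest located minimum, by 10.4 kcal/mol.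

The barriers themselves take the same sequence of levels, opening with the level that supplied the structures. For the loss of `O=S=O` from `CC(C)C1=CCS(=O)(=O)C1(C)C`, the calculation arrives at a barrier that comes to 22.4 kcal/mol in electronic energy above the reactant at its lowest located minimum at B3LYP-D3(BJ)/def2-SVP in the gas phase. The step then shows a barrier that comes to 25.2 kcal/mol in electronic energy above the reactant at its lowest located minimum at B3LYP-D3(BJ)/6-31G(d)//B3LYP-D3(BJ)/def2-SVP in the gas phase. Next stands a barrier that comes to 30.2 kcal/mol in electronic energy above the reactant at its lowest located minimum at PBE0-D3(BJ)/def2-SVP//B3LYP-D3(BJ)/def2-SVP in the gas phase. The series closes with a barrier that comes to 32.8 kcal/mol in electronic energy above the reactant at its lowest located minimum at ωB97X-D/6-311+G(d,p)//B3LYP-D3(BJ)/def2-SVP in the gas phase.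

The remaining question concerns the two ends of the step, `CC(C)C1=CCS(=O)(=O)C1(C)C` on one side and `C=CC(=C(C)C)C(C)C` with `O=S=O` on the other. The calculation assigns the step a reaction energy of 16.8 kcal/mol in electronic energy between the separate, relaxed molecules of the two sides at B3LYP-D3(BJ)/def2-SVP in the gas phase. With the basis set exchanged, the step has a reaction energy of 19.1 kcal/mol in electronic energy between the separate, relaxed molecules of the two sides at B3LYP-D3(BJ)/6-31G(d)//B3LYP-D3(BJ)/def2-SVP in the gas phase. Next comes a reaction energy of 27.6 kcal/mol in electronic energy between the separate, relaxed molecules of the two sides at PBE0-D3(BJ)/def2-SVP//B3LYP-D3(BJ)/def2-SVP in the gas phase. The series closes with a reaction energy of 19.7 kcal/mol in electronic energy between the separate, relaxed molecules of the two sides at ωB97X-D/6-311+G(d,p)//B3LYP-D3(BJ)/def2-SVP in the gas phase.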